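Which bonds have to be made and which broken in `CCO[C@@:3]1(C)[O:7][O:6][O:4][CH2:8]1>>[O:4]=[CH2:8].CCO/[C:3](C)=[O+:7]/[O-:6]`? Read side against side, C3-C8 breaks and O6-O4 breaks, and both of these are ring bonds. The other two changes lie between atoms that are already joined: C3-O7 rises to a double bond, and O4-C8 rises to a double bond.

What is the starting molecule? It is a five-membered ring of C3, O7, O6, O4 and C8. The three oxygens stand in a row, with O7 joined to C3 and O4 joined to C8, and C3-C8 joins the two carbons. The molecule carries no formal charge.

What comes out on the right? Two molecules do. One is formaldehyde, which holds O4 and C8 of the ring and carries no formal charge. The other is a chain of C3, O7 and O6, with a formal positive charge on O7 and a formal negative charge on O6. The link between O7 and O6 stands on both sides of the arrow.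

The step drawn here, read from left to right, is a cycloreversion of a primary ozonide to a carbonyl oxide and a carbonyl compound.

How does each ring atom change its neighbours? With C3-C8 and O6-O4 broken, the ring of five falls into a piece of two atoms, O4 and C8, and a piece of three, C3, O7 and O6. O4 starts with O6 and C8 as neighbours and ends with C8 alone. O6 starts with O7 and O4 and ends with O7 alone. C8 keeps its two hydrogens and O4, and it parts from C3.

Which groups sit at these atoms? C3 bears an ethoxy group and a methyl group, so an oxygen of the side chain stands right next to it. With O7 and C8 as its ring neighbours, C3 has four different neighbours on the left and is drawn as a stereocentre. On the right it has three neighbours, and both groups stay on it in the carbonyl oxide. C8 is a plain methylene end, and O4, O6 and O7 bear no group at all.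

At B3LYP-D3(BJ)/def2-SVP in the gas phase: electronic energies, counted from the minimum at the reactant end of the path; a bond's progress is the share made of its change in Wiberg bond order between the path's two ends. 14.0 kcal/mol up to the saddle point, -21.8 kcal/mol from end to end of the path. The saddle point has C3-C8 at 1.86 Å (bond order 0.53) and O6-O4 at 2.01 Å (bond order 0.39).

On the mean the two breaking bonds have come 54% of their way at the saddle point; the 32 steps of its class computed alike show a median of 54%, eight of ten between 53% and 58%: this step lies at that median. Halved at the median of their reaction energies, -10.1 kcal/mol, these steps show a median of 54% at the saddle points of the more downhill half and of 56% in the other half: in this class the bonds have come less far at the saddle points of the more downhill steps; this step is of the more downhill half. Taken class by class, 87 classes computed alike: the classes' saddle points lie at a median of 27% in the third with the most downhill median reaction energies (-107.9 kcal/mol to -31.5 kcal/mol), 39% in the middle third, 51% in the third at the uphill end (-9.5 kcal/mol to +39.7 kcal/mol); this step's class, at -10.1 kcal/mol, belongs to the middle third; for related steps textbooks know this direction, the more downhill the earlier the saddle point, as the Hammond postulate. Of every 100 steps of this step's class 0 have the bond in C3-C8's place further along at the saddle point, 91 the one in O6-O4's place, and in 9 the two are level or no call can be made; in this step O6-O4 is the further along.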